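The task: follow the reaction `CC1([S@H+:4][Si-:3](C)C)CC1>>CC1([S:4][SiH:3](C)C)CC1` from the reactant end of the path to the product end, and state where the transition state lies and how high the barrier is.

At the reactant end stands `C[Si-:3](C)[SH+:4]C1(C)CC1`. S4 is bonded to three atoms, H4, Si3 and a carbon of a three-membered ring, and it carries a formal positive charge. That ring carbon also holds a methyl group, and the two other ring atoms are methylene groups. Si3 carries a formal negative charge and is bonded to three atoms as well: S4 and the carbons of two methyl groups. H4 stands on sulfur, and silicon holds no hydrogen.

On the other side of the arrow stands `C[SiH:3](C)[S:4]C1(C)CC1`. There the former H4 is bonded to Si3, which has four bonds, and S4 has two, to Si3 and to the ring carbon. Both formal charges are gone. Reading the two drawings against each other, Si3-H4 forms and S4-H4 breaks. Si3-S4 is drawn as a single bond on both sides, and the ring and the methyl groups are drawn alike on both sides. So the reacting atoms are Si3, S4 and H4.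

The step drawn here, read from left to right, is a shift of a hydrogen from sulfur to silicon in the Lewis adduct of a silylene with a single thiol molecule, the second half of the insertion into the S-H bond, computed in the gas phase.

Two conventions apply to all that comes next. The setting, unless another is named: electronic energy, B3LYP-D3(BJ)/def2-SVP, the gas phase, with a barrier measured from the minimum at the reactant end of the path. Throughout, by bond order is meant the Wiberg bond order in the IAO basis, by charge the IAO charge.

Where does the transition state lie? The transition state is reached at 63% of the stretch of the path in which the bonds change. The atom to look at there is H4, bonded to Si3 through Si3-H4 and to S4 through S4-H4. 63% of the way along the stretch of the path in which the bonds change, the electronic energy at B3LYP-D3(BJ)/def2-SVP in the gas phase lies 8.0 kcal/mol above the minimum at the reactant end of the path; Si3-H4 measures 1.69 Å (bond order 0.50), S4-H4 measures 1.61 Å (0.46).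

How far have the bond changes come at the transition state as a whole? Judged by how far the bond changes have come at the transition state, 55% on average (under 40% early, over 60% late), the transition state is central; the per cent of the stretch says where it lies on the way, which is another measure. Along the path the bonds change in one stage.

How high is the barrier that H4 has to pass between S4 and Si3? The calculation gives an 8.0 kcal/mol barrier above the minimum at the reactant end of the path, in electronic energy at B3LYP-D3(BJ)/def2-SVP in the gas phase. Beside it stands a 12.2 kcal/mol barrier above the minimum at the reactant end of the path, in electronic energy at ωB97M-V/def2-TZVP//B3LYP-D3(BJ)/def2-SVP in the gas phase.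

S4-H4, the bond that breaks, is the one to look at next. 94% of the way along the stretch of the path in which the bonds change, the electronic energy at B3LYP-D3(BJ)/def2-SVP in the gas phase lies 2.2 kcal/mol above the minimum at the reactant end of the path; Si3-H4 measures 1.52 Å (bond order 0.82), S4-H4 measures 2.01 Å (0.13). The point at 94% of that stretch is not the path's end: its energy stands 57.2 kcal/mol above the minimum at the product end of the path. The step has a -55.0 kcal/mol reaction energy between the minima at the two ends of the path, in electronic energy at B3LYP-D3(BJ)/def2-SVP in the gas phase.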